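The reaction as drawn, `Brc1ccc(-c2cc[c:4]([N+:5]#[C-:7])cc2)cc1>>Brc1ccc(-c2cc[c:4]([C:7]#[N:5])cc2)cc1`, centres on three labelled atoms. C4 is a carbon of a benzene ring, and its three neighbours are two ring carbons and N5. Each of those two ring neighbours bears a hydrogen. The carbon para to C4 carries a second benzene ring, joined through a single carbon-carbon bond, and that second ring bears a bromine atom at its own para position. The reactant is thus a biphenyl with an isocyano group at one end and bromine at the opposite end. N5 is bonded to C4 and to C7 and bears a formal positive charge. C7 is the terminal atom of the group: it is bonded to N5 alone and carries a formal negative charge. The step drawn here, read from left to right, is a rearrangement of an isocyanide to a nitrile.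

Between the two structures the connectivity changes at one place. C4-C7 forms, and C4-N5 breaks. One bond forms and one breaks, both at C4, so the ring carbon exchanges its nitrogen neighbour for a carbon neighbour. The two atoms of the group stay bonded to each other, and their link is drawn as a triple bond on both sides of the arrow. In the product, C7 stands between C4 and N5, and N5 is the terminal atom. The formal charges of the reactant are gone in the product `[N:5]#[C:7][c:4]1ccc(-c2ccc(Br)cc2)cc1`, a neutral structure with a cyano group in place of the isocyano group. The remainder of the molecule is the same on both sides: the two ring carbons flanking C4, the carbon-carbon link between the rings and the carbon-bromine bond all stand unchanged as drawn, and the bromine lies on the ring that holds none of the reacting atoms. The atoms that carry the change are thus C4 and the two atoms of the group, and every other atom keeps its neighbours.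

Energies are electronic, at B3LYP-D3(BJ)/def2-SVP in the gas phase, counted from the minimum at the reactant end of the path; how far a bond has come means the share made of its change in Wiberg bond order between the path's two ends. 42.0 kcal/mol up to the saddle point, -19.3 kcal/mol from end to end of the path. The saddle point has C4-C7 at 1.63 Å (bond order 0.70) and C4-N5 at 1.79 Å (bond order 0.44). On the mean the two forming and breaking bonds have come 61% of their way at the saddle point; the 195 steps of its class computed alike show a median of 61%, eight of ten between 53% and 62%: this step lies at that median. Three classes computed alike, in the order of their median reaction energies, each with that median and with the median of how far the bonds have come at its saddle points: a 1,3-dipolar cycloaddition of a nitrone to an alkyne, 223 steps: -43.3 kcal/mol, 31%; this step's class, 195 steps: -19.3 kcal/mol, 61%; a 1,5-electrocyclisation of a vinyldiazo compound to a 3H-pyrazole, 58 steps: -2.4 kcal/mol, 41%. Within 8 points of the median of this step's class: there lie eight of ten or more of its steps, and so much a next step of the class has to allow for. At the more reliable ωB97M-V/def2-TZVP the median reaction energy for the 1,5-electrocyclisation of a vinyldiazo compound to a 3H-pyrazole would be about -9 kcal/mol in place of -2.4 kcal/mol.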